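The forecaster had the two drawn structures, the list of bonds that change, and the method to be used. It had no energy, no length and no charge from the calculation. What the drawings show is plain enough. The starting material `C1CN[C:6]2(C1)[O:8][O:2]2` is a spiro compound: C6 belongs to a five-membered ring that holds a nitrogen next to it, and also to a three-membered ring made up of C6, O8 and O2. In the product `C1CN/[C:6](=[O+:8]\[O-:2])C1` the small ring is open. C6-O2 breaks, the bond between the two oxygens stays, and O2 ends up as the terminal oxygen with a formal negative charge while O8 carries the formal positive one.

The forecaster reasoned that the nitrogen on C6 would decide the matter. Its lone pair was expected to push electron density toward C6 as the ring opens. The forecaster thought that this push should weaken the breaking bond already in the starting material, and that it should stabilise the open product as well. It reasoned that the parent ring without nitrogen would open only with difficulty, and that the amino group should bring the climb down to something easier. On the geometry, the forecaster argued that O2 stays tied to C6 through O8, so the two atoms could not move apart very widely. The breaking bond should therefore be found at an intermediate stretch at the saddle point. The forecaster judged that a stabilised product would leave the step only mildly costly, so the transition state should be central.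

Now to the optimised structures, starting with the geometry. The opening bond begins as C6-O2 measuring 1.40 Å at the reactant end of the path, and the saddle point has C6-O2 measuring 2.03 Å at the transition state. On this distance, the forecast of 1.90 Å for C6-O2 was 0.13 Å too short, which counts as a hit.

For the electronic side, the bond orders are of Wiberg's kind, in the IAO basis and the charges are IAO charges, at B3LYP-D3(BJ)/def2-SVP. The saddle point shows C6-O2 with a bond order of 0.22 at the transition state and C6-O8 with a bond order of 1.25. The terminal oxygen goes from a charge of -0.27 e on O2 at the reactant end of the path to a charge of -0.51 e on O2 at the transition state. Counted as progress, C6-O2 has made 88% of its change in bond order, and along the path the bonds change in one stage. As to where the saddle point lies on the path, the blind forecast that the transition state would be central does not hold: this is a late transition state.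

That leaves the energies, and for these the level is ωB97M-V/def2-TZVP//B3LYP-D3(BJ)/def2-SVP in the gas phase and the energies are given in electronic energy, unless something else is named; a barrier is counted from the minimum at the reactant end of the path. The calculation finds a 7.8 kcal/mol reaction energy in electronic energy between the minima at the two ends of the path at ωB97M-V/def2-TZVP//B3LYP-D3(BJ)/def2-SVP in the gas phase. The ring opening has a barrier in electronic energy above the minimum at the reactant end of the path at ωB97M-V/def2-TZVP//B3LYP-D3(BJ)/def2-SVP in the gas phase that comes to 26.8 kcal/mol. The blind forecast of 21.0 kcal/mol for the barrier in electronic energy above the minimum at the reactant end of the path at ωB97M-V/def2-TZVP//B3LYP-D3(BJ)/def2-SVP in the gas phase was 5.8 kcal/mol too low.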